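Seeing `COC(=O)C[N+:1](=[CH2:7])[O-:2].CCC[CH:5]=[CH2:6]>>CCC[C@H:5]1[O:2][N:1](CC(=O)OC)[CH2:7][CH2:6]1`, the forecaster thought first of the two contacts that have to be made: C7 should reach C6 and O2 should reach C5, both in one transition state but to unequal extents. As drawn, from left to right, this step is a 1,3-dipolar cycloaddition of a nitrone to an alkene. Partner A is `[CH2:7]=[N+:1]([O-:2])CC(=O)OC`, which bears N1, O2 and C7, and partner B is `[CH2:6]=[CH:5]CCC`, which bears C5 and C6.

What can be read off the drawing before anything is estimated? C7 is a methylene end joined to N1 by a double bond. N1 carries a formal positive charge and a methylene that leads to the ester group. O2 sits on N1 and carries a formal negative charge. In the other molecule, C6 is the terminal carbon of the double bond and C5 bears the propyl chain. C7-C6 and O2-C5 form, C7-N1 drops to a single bond, C6-C5 drops to a single bond, and the product is a ring of five atoms.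

Which of the two forming bonds should be the shorter at the saddle point? The forecaster reasoned that the alkene would donate into the nitrone, since only its alkyl group would enrich it. The strongest overlap was expected at C7, and the forecaster judged that site free of shielding by the alkene's substituent. The carbon-carbon bond C7-C6 would therefore be the shorter one. The bond O2-C5 was expected to trail, stretched by the propyl group on C5.

How high should the barrier be? The ester group should pull slightly on N1 and lower the orbitals of the nitrone a little. The forecaster judged that effect small since the group stood one carbon away without conjugation. That slight help should shave only a little off the barrier, and the forecaster settled on a single figure counted from the weakly bound complex.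

And where on the path should the saddle point lie? The forecaster pictured both forming bonds as still distant from their final lengths. It concluded from a moderate exothermicity that the transition state would be central.

Each of these claims needs its own test, and the first thing to establish is what kind of path there is at all. How many stages does it have? The path runs in one stage.

The distances come next, since they need only the geometry of the saddle point. For the carbon-carbon contact, the optimised structure has a C7-C6 distance of 2.18 Å at the transition state. The forecast of 2.18 Å for C7-C6 proved exactly right, which counts as a hit. The carbon-oxygen contact stands in the same structure with an O2-C5 distance of 2.18 Å. The forecast of 2.32 Å for O2-C5 proved 0.14 Å too long, which counts as a hit. What do these distances have to be set against? The finished ring supplies the reference, with a C7-C6 distance of 1.53 Å at the product end of the path and an O2-C5 distance of 1.44 Å.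

Now the energy, which needs its terms fixed: unless the sentence names something else, read every energy as electronic energy at ωB97M-V/def2-TZVP on geometries from B3LYP-D3(BJ)/def2-SVP in the gas phase and every barrier as measured from the complex of the two partners. The path computed for this step runs through the endo saddle point, though the exo one is lower in energy. What separates the start of the step from its finish? The computed answer is a reaction energy of -33.0 kcal/mol between the minima at the two ends of the path, in electronic energy at ωB97M-V/def2-TZVP//B3LYP-D3(BJ)/def2-SVP in the gas phase. And how high is the pass between them? The climb comes out as a 16.7 kcal/mol barrier above the complex of the two partners, in electronic energy at ωB97M-V/def2-TZVP//B3LYP-D3(BJ)/def2-SVP in the gas phase. The blind forecast of 17.5 kcal/mol for the barrier in electronic energy above the complex of the two partners at ωB97M-V/def2-TZVP//B3LYP-D3(BJ)/def2-SVP in the gas phase proved 0.8 kcal/mol too high, which counts as a hit.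

One question remains, and distances alone are a poor measure for it, since a carbon-carbon and a carbon-oxygen bond have different final lengths. A measure of progress needs its definitions too: charges are IAO charges and bond orders are Wiberg bond orders in the IAO basis, at B3LYP-D3(BJ)/def2-SVP. How far have the new bonds come at the saddle point? The calculation has a C7-C6 bond order of 0.40 at the transition state and an O2-C5 bond order of 0.31. What of the bonds that the two partners bring with them? There the same structure has a C7-N1 bond order of 1.37, a C6-C5 bond order of 1.55 and an N1-O2 bond order of 1.21. Set on a scale from reactant to product, C7-C6 has covered 39% of the way to its product bond order, and O2-C5 has covered 32% of the way to its product bond order. On average the two forming bonds stand at 36% of their change in bond order, with a synchronicity of 0.90 at the transition state. The blind forecast that the transition state would be central does not hold: the saddle point is early.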